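Start with what sits on the ring in `C[C@@H:9]1[CH:4]=[C:5](c2ccccc2F)[CH2:3][N:1]=[N:7]1>>C/[CH:9]=[CH:4]/[C:5](c1ccccc1F)=[CH2:3].[N:1]#[N:7]`. C9 carries a methyl group and is bonded to N7. C5 carries the fluorinated aryl group, and C3, the methylene carbon next to it, is bonded to N1. C4 links C9 to C5 and holds the ring's carbon-carbon double bond, and N1 is doubly bonded to N7. What must change? C9-N7 and C3-N1 break, C9-C4 and C5-C3 rise to double bonds, C4-C5 drops to a single bond, and N1-N7 leaves as the triple bond of dinitrogen.

As drawn, from left to right, this step is a retro-Diels-Alder loss of dinitrogen from a 3,6-dihydropyridazine to a diene.

How hard should that be? The forecaster pictured both carbon-nitrogen bonds breaking in one organized motion. It reasoned that the aryl group on C5 would lower the barrier by delocalizing the developing pi character at C5 and C3. It thought that the methyl group on C9 would weakly stabilize the developing C9-C4 double bond.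

And the overall energy change? The forecaster argued that free dinitrogen should be exceptionally stable. It reasoned that trading two carbon-nitrogen single bonds for a nitrogen-nitrogen triple bond and two carbon-carbon pi bonds in a conjugated diene should release energy. It argued that losing a small free molecule would also favor the products.

You need one convention before any number: unless something else is named, an energy here is an electronic energy at ωB97M-V/def2-TZVP on geometries from B3LYP-D3(BJ)/def2-SVP in the gas phase, and a barrier is counted from the reactant at its lowest located minimum.

So how high is the climb? The calculation finds a barrier of 13.3 kcal/mol in electronic energy above the reactant at its lowest located minimum at ωB97M-V/def2-TZVP//B3LYP-D3(BJ)/def2-SVP in the gas phase. The blind forecast of 29.0 kcal/mol for the barrier in electronic energy above the reactant at its lowest located minimum at ωB97M-V/def2-TZVP//B3LYP-D3(BJ)/def2-SVP in the gas phase came out 15.7 kcal/mol too high.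

Is that the only figure you can quote? Bring in the vibrations and work through the kinds of energy one at a time. With zero-point energy, the climb comes out as a barrier of 11.6 kcal/mol in electronic energy with zero-point energy above the reactant at its lowest located minimum at ωB97M-V/def2-TZVP//B3LYP-D3(BJ)/def2-SVP in the gas phase. Next comes enthalpy, with a barrier of 11.8 kcal/mol in enthalpy above the reactant at its lowest located minimum at ωB97M-V/def2-TZVP//B3LYP-D3(BJ)/def2-SVP in the gas phase. Free energy then gives a barrier of 11.3 kcal/mol in free energy (harmonic, 1 atm) above the reactant at its lowest located minimum at ωB97M-V/def2-TZVP//B3LYP-D3(BJ)/def2-SVP in the gas phase. Now the low modes: the saddle point carries a barrier of 11.3 kcal/mol in free energy (low modes after Grimme, 1 atm) above the reactant at its lowest located minimum at ωB97M-V/def2-TZVP//B3LYP-D3(BJ)/def2-SVP in the gas phase.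

What about the standard state? The standard state of a free energy for dissolved species is the reference concentration at which every species is counted. On that footing, you read a barrier of 11.3 kcal/mol in free energy (harmonic, 1 M) above the reactant at its lowest located minimum at ωB97M-V/def2-TZVP//B3LYP-D3(BJ)/def2-SVP in the gas phase. Both choices at once leave you with a barrier of 11.3 kcal/mol in free energy (low modes after Grimme, 1 M) above the reactant at its lowest located minimum at ωB97M-V/def2-TZVP//B3LYP-D3(BJ)/def2-SVP in the gas phase.

Where does the step lead?

The path ends with a reaction energy of -35.1 kcal/mol in electronic energy between the minima at the two ends of the path at ωB97M-V/def2-TZVP//B3LYP-D3(BJ)/def2-SVP in the gas phase. The calculation also reports a reaction energy of -30.6 kcal/mol in electronic energy between the minima at the two ends of the path at B3LYP-D3(BJ)/def2-SVP in the gas phase. The step shows a reaction energy of -35.0 kcal/mol in electronic energy between the separate, relaxed molecules of the two sides at ωB97M-V/def2-TZVP//B3LYP-D3(BJ)/def2-SVP in the gas phase. The blind forecast of -44.0 kcal/mol for the reaction energy in electronic energy between the separate, relaxed molecules of the two sides at ωB97M-V/def2-TZVP//B3LYP-D3(BJ)/def2-SVP in the gas phase came out 9.0 kcal/mol too low.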